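`O=c1o[cH:4][cH:9][cH:8][cH:6]1.CS(=O)(=O)/[CH:2]=[CH:7]/C>>CS(=O)(=O)[C@H:2]1[C@@H:6]2C(=O)O[C@@H:4]([CH:9]=[CH:8]2)[C@@H:7]1C`

`O=c1o[cH:4][cH:9][cH:8][cH:6]1.C/[CH:2]=[CH:7]/C>>C[C@@H:2]1[C@H:6]2C(=O)O[C@H:4]([CH:9]=[CH:8]2)[C@H:7]1C`

Each of the two reactions drawn here, read from left to right, is a Diels-Alder reaction of a 2-pyrone with an alkene.

The single change between the two structures lies at C2 of the alkene: the methylsulfonyl member carries a methylsulfonyl group there, attached through sulfur, and the methyl member carries a methyl group. C2 is itself a reacting atom, and the varied group therefore sits directly on an atom that gains a bond. The alkene's other carbon, C7, bears a methyl group in each member. The pyrone is the same in both: a ring of one oxygen and five carbons, with a carbonyl group beside that oxygen. Its remaining ring atoms run C6, C8, C9, C4, from the carbon beside the carbonyl carbon to the carbon beside the ring oxygen. In both members two bonds form, C6-C2 and C4-C7, and no bond breaks. C2-C7, C6-C8 and C9-C4 each drop to a single bond, and C8-C9 rises to a double bond. Each product is a bridged lactone: C4 and C6 are the bridgeheads, linked by three two-atom bridges, namely the ester unit, C8-C9 and C2-C7. The varied group stands on C2, beside the bridgehead C6.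

Two barriers that lie 1.0 kcal/mol or less apart count as too close to call; the geometries come from B3LYP-D3(BJ)/def2-SVP for both kinds of energy, the harmonic frequencies from the same level; the numbers compared are barriers at B3LYP-D3(BJ)/def2-SVP in the gas phase; either member's barrier starts from the separated molecules; a zero-point-corrected energy holds the electronic energy and the zero-point energy of the harmonic vibrations. In electronic energy, the methylsulfonyl member has a barrier of 11.5 kcal/mol and the methyl member one of 17.9 kcal/mol: the two lie 6.4 kcal/mol apart, and the methylsulfonyl member has the lower barrier. For the methylsulfonyl member the barrier in the zero-point-corrected energy is 13.1 kcal/mol, for the methyl member it is 19.6 kcal/mol: the methylsulfonyl member has the lower one, by 6.5 kcal/mol. The methylsulfonyl member's barrier moves by +1.6 kcal/mol from electronic energy to the zero-point-corrected energy, the methyl member's by +1.7 kcal/mol; the gap between the two, counted as the methyl member's barrier less the methylsulfonyl member's, changes from +6.4 kcal/mol to +6.5 kcal/mol, by 0.1 kcal/mol. Across 178 counted pairs of 125 reactions in this class, the same change of the kind of energy moves a barrier by 1.5 kcal/mol in the median and a pair's gap by 0.1 kcal/mol, sizes without sign; eight of ten gaps move by 0.2 kcal/mol or less; among the 128 pairs with a called gap in electronic energy the order is the same in the zero-point-corrected energy for 126, the other way round for none and too close to call for 2; this pair is among those counted. Where a further pair of the class comes in, the gap in the zero-point-corrected energy is usually found within 0.2 kcal/mol of the gap in electronic energy; a barrier by itself moves by 1.5 kcal/mol in the median, at least twice as far as a gap (0.1 kcal/mol); what is counted is how the change of the kind of energy carries through a pair, not the error of the harmonic treatment. With 0.1 kcal/mol, the move of this pair's gap lies within the 0.2 kcal/mol that eight of ten keep; the order of the two holds, with the methylsulfonyl member the lower in electronic energy as in the zero-point-corrected energy.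

How often such an estimate holds was counted on some computed cases of the class; for further cases it may hold less often.

On the same geometries the more reliable ωB97M-V/def2-TZVP gives electronic barriers of 18.8 kcal/mol for the methylsulfonyl member and 21.8 kcal/mol for the methyl member.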